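In `[H]/N=[C:2](\[NH2:4])[CH2:7][C:6](=C)CC` the carbon C2 carries an imine nitrogen, the amino nitrogen N4 and the methylene carbon C7. That methylene links C2 to C6, an alkene carbon which also bears a terminal methylene group and an ethyl group. The amino group and the alkene carbon are thus held apart by two atoms, C2 and C7.

What must happen to reach `N=[C:2]=[CH2:7]` and `C=[C:6](CC)[NH2:4]`? The amino group leaves one fragment and ends on the other. C6-N4 forms, C7-C6 breaks and C2-N4 breaks. C7-C2, drawn single in the reactant, rises to a double bond in the small fragment, where C2 is doubly bonded on both sides. At the saddle point the reacting atoms C2, N4, C6 and C7 form a ring of four atoms.

At which level were the structures found? The saddle point and the minima on both sides of it were optimised at B3LYP-D3(BJ)/def2-SVP in the gas phase; every other level is a single point on those geometries. A word on conventions comes next: what follows is electronic energy at B3LYP-D3(BJ)/def2-SVP in the gas phase wherever nothing else is named, with each barrier counted from the minimum at the reactant end of the path.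

How high is the barrier of this exchange, and how does the number differ among the levels applied to this saddle point? The shifts are taken before the barriers themselves.

What does the dispersion term contribute? In the calculation, at B3LYP-D3(BJ)/def2-SVP, in electronic energy, the D3(BJ) dispersion term moves the barrier, counted from the minimum at the reactant end of the path, by 0.7 kcal/mol, which counts as about the same.

What does the change of both functional and basis set do? Here going from B3LYP-D3(BJ)/def2-SVP to ωB97M-V/def2-TZVP//B3LYP-D3(BJ)/def2-SVP, in electronic energy in the gas phase, moves the barrier, counted from the minimum at the reactant end of the path, by 0.4 kcal/mol, which counts as about the same.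

Now the barriers. For this transfer of the amino group from C2 to C6, the barrier in electronic energy above the minimum at the reactant end of the path in the gas phase, always with the saddle point and the minima on both sides as optimised at B3LYP-D3(BJ)/def2-SVP, comes to 92.9 kcal/mol at B3LYP-D3(BJ)/def2-SVP, 93.7 kcal/mol at B3LYP/def2-SVP and 93.3 kcal/mol at ωB97M-V/def2-TZVP.

What remains is the energy between the two ends of the path, again level by level. The geometry's own level yields a 33.3 kcal/mol reaction energy in electronic energy between the minima at the two ends of the path at B3LYP-D3(BJ)/def2-SVP in the gas phase. With the dispersion term left out, the computed value is a 31.7 kcal/mol reaction energy in electronic energy between the minima at the two ends of the path at B3LYP/def2-SVP//B3LYP-D3(BJ)/def2-SVP in the gas phase. The third level returns a 34.1 kcal/mol reaction energy in electronic energy between the minima at the two ends of the path at ωB97M-V/def2-TZVP//B3LYP-D3(BJ)/def2-SVP in the gas phase.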